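This case begins with what a forecaster could see and what it could not. Visible to the forecaster were the structures of the two molecules, the bonds that change, the level of theory, the medium and the question asked. Hidden from it was every number of the calculation: each energy, each length and each bond order.

The step as drawn is `C[CH:9]=[N+:1]=[N-:5].Fc1cccc(C[C:2]#[CH:7])c1>>C[C@@H:9]1[N:1]=[N:5][C:2](Cc2cccc(F)c2)=[CH:7]1`. As drawn, from left to right, this step is a 1,3-dipolar cycloaddition of a diazo compound to an alkyne. Partner A is `C[CH:9]=[N+:1]=[N-:5]`, which bears N1, N5 and C9, and partner B is `[CH:7]#[C:2]Cc1cccc(F)c1`, which bears C2 and C7.

The drawing can be read atom by atom. In partner A, C9 bears a methyl group and one hydrogen and is bonded to N1, and N1 is bonded to the terminal nitrogen N5, with a formal positive charge on N1 and a formal negative charge on N5. In partner B, C7 is the terminal alkyne carbon and bears a hydrogen, while C2 bears a methylene group that links it to a benzene ring with a fluorine in the meta position. Two bonds form, C9-C7 and N5-C2, and they close a ring of five atoms: C9, N1, N5, C2 and C7. In that ring C9-N1 drops to a single bond, and the triple bond C7-C2 of partner B is drawn as a double bond.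

The forecaster reasoned that the methyl group on C9 should raise the filled orbital of the dipole and make its carbon end the more nucleophilic. It thought that this should lower the barrier somewhat. The forecaster judged the benzyl group on C2 to be a weakly donating, insulating substituent, and it thought the fluorine too remote to matter electronically. The forecaster inferred from these points a single figure for the barrier above the complex of the partners. The forecaster reasoned that the nucleophilic carbon end would lead, and it expected C9-C7 to be the shorter of the two forming bonds at the transition state. The forecaster expected both forming bonds to be still long at the saddle point, and it concluded that the transition state should be early.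

The calculation takes up these questions in turn, beginning with the geometry. The path runs in one stage. The saddle point has a single imaginary frequency of 453i cm-1, and of the stretching of the two forming bonds in the imaginary mode, C9-C7 makes up 67%. For the remaining forming bond, of the stretching of the two forming bonds in the imaginary mode, N5-C2 makes up 33%.

Next come the distances across which the ring closes. The optimised structure has a C9-C7 distance of 2.23 Å at the transition state. The forecast of 2.20 Å for C9-C7 proved 0.03 Å too short, which counts as a hit. Across the other gap lies an N5-C2 distance of 2.39 Å. The forecast of 2.50 Å for N5-C2 proved 0.11 Å too long, which counts as a hit. The closed ring at the end of the path has a C9-C7 distance of 1.49 Å at the product end of the path and an N5-C2 distance of 1.44 Å.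

How far have the bonds come at the saddle point? For that question, charges are IAO charges and bond orders are Wiberg bond orders in the IAO basis, at B3LYP-D3(BJ)/def2-SVP. The two new links stand at C9-C7 with a bond order of 0.30 at the transition state and N5-C2 with a bond order of 0.22. The bonds of the old framework appear as C9-N1 with a bond order of 1.31, C7-C2 with a bond order of 2.57 and N1-N5 with a bond order of 2.29. C9-C7 stands at 30% of its change in bond order, and N5-C2 stands at 21% of its change in bond order. On average the two forming bonds stand at 25% of their change in bond order. The blind forecast that the transition state would be early holds: the saddle point is early.

The atoms of the forming bonds can also be followed by their charges, each taken at both points. The carbon terminus of partner A carries -0.22 e on C9 at the reactant end of the path, and then -0.12 e on C9 at the transition state. The terminal nitrogen has -0.18 e on N5 at the reactant end of the path, and then -0.12 e on N5 at the transition state. The terminal alkyne carbon has -0.24 e on C7 at the reactant end of the path, and then -0.26 e on C7 at the transition state. Its neighbour has -0.02 e on C2 at the reactant end of the path, and then -0.06 e on C2 at the transition state. The frontier orbitals of the separate partners offer two gaps, and the gap from the HOMO of partner B to the LUMO of partner A at B3LYP-D3(BJ)/def2-SVP, 5.6 eV, is larger than the gap from the HOMO of partner A to the LUMO of partner B at B3LYP-D3(BJ)/def2-SVP, 5.2 eV.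

Energies remain. Unless something else is named, an energy here is an electronic energy at ωB97M-V/def2-TZVP on geometries from B3LYP-D3(BJ)/def2-SVP in the gas phase and a barrier is counted from the complex of the two partners. For the whole step the calculation has a reaction energy that comes to -54.5 kcal/mol in electronic energy between the minima at the two ends of the path at ωB97M-V/def2-TZVP//B3LYP-D3(BJ)/def2-SVP in the gas phase. The path has to pass a barrier of 20.0 kcal/mol in electronic energy above the complex of the two partners at ωB97M-V/def2-TZVP//B3LYP-D3(BJ)/def2-SVP in the gas phase. The blind forecast of 14.0 kcal/mol for the barrier in electronic energy above the complex of the two partners at ωB97M-V/def2-TZVP//B3LYP-D3(BJ)/def2-SVP in the gas phase proved 6.0 kcal/mol too low.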